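`O=[C:4]1[CH:8]=[C:7](Cl)[C@@H:3]1F>>O=[C:4]=[CH:8]/[C:7](Cl)=[CH:3]/F`

`O=[C:4]1[CH:8]=[C:7](Cl)[C@@H:3]1Oc1ccccc1>>O=[C:4]=[CH:8]/[C:7](Cl)=[CH:3]/Oc1ccccc1`

Each of the two reactions drawn here, read from left to right, is an electrocyclic ring opening of a cyclobutenone to a vinylketene.

The single change between the two structures is the group on C3: a fluorine atom in the fluoro member, and a phenoxy group, joined through its oxygen, in the phenoxy member. The rest of the two reactants is drawn alike. Each reactant is a cyclobutenone, a four-membered carbocycle with a ketone carbonyl and one double bond in the ring. C4 is the carbonyl carbon; C8 carries a hydrogen and is double-bonded to C7; C7 bears a chlorine atom; C3 bears a hydrogen and the varied group, and closes the ring through its bonds to C4 and C7. In both reactions C4-C3 breaks, and the drawing shows no bond forming between atoms previously unbonded. C4-C8 rises to a double bond, C7-C3 rises to a double bond, and C8-C7 drops to a single bond. The varied group stands directly on a reacting atom: C3 is one end of the bond that breaks. The products are open-chain vinylketenes, with the ketene end at C4 and the varied group on the alkene end at C3.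

The zero of both barriers is the reactant at its lowest located minimum; the energies in both media rest on the geometries optimised in the gas phase; all barriers here are electronic energies from one level, B3LYP-D3(BJ)/def2-SVP; a gap is called only where it is larger than 1.0 kcal/mol.

The fluoro member's barrier stands at 21.0 kcal/mol and the phenoxy member's at 19.9 kcal/mol in the gas phase; the phenoxy member's is the lower by 1.1 kcal/mol.

The barriers in a conductor-like polarizable continuum model of toluene are 21.9 kcal/mol for the fluoro member and 20.5 kcal/mol for the phenoxy member, a gap of 1.4 kcal/mol with the phenoxy member as the lower.

Between the gas phase and the conductor-like model of toluene the two barriers move by +0.9 kcal/mol (the fluoro member) and +0.6 kcal/mol (the phenoxy member); the gap, the phenoxy member's barrier less the fluoro member's, goes from -1.1 kcal/mol to -1.4 kcal/mol: a move of 0.3 kcal/mol.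

Across 350 counted pairs of 307 reactions in this class, a single barrier moves by a median of 0.8 kcal/mol, the gap of a pair by a median of 0.2 kcal/mol, signs left aside; eight of ten gaps stay within 0.4 kcal/mol; of the 237 pairs whose gap is called in the gas phase, the order in the conductor-like model of toluene is the same in 224, the reverse in none and too close to call in 13; this pair is among those counted.

As for a further pair of this class, carry the gap over from the gas phase to the conductor-like model of toluene unchanged and allow 0.4 kcal/mol, which covers eight cases of ten; a barrier by itself moves by 0.8 kcal/mol in the median, at least twice as far as a gap (0.2 kcal/mol); none of these numbers says how accurate the continuum model is.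

This pair's gap moves by 0.3 kcal/mol, within the allowance of 0.4 kcal/mol; the order of the two holds, with the phenoxy member the lower in the gas phase as in the conductor-like model of toluene.

How often such an estimate holds was counted on some computed cases of the class; for further cases it may hold less often.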